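What has to happen to the bonds in `O=[C:2]1[CH2:1][C@@H:5](c2ccccc2F)[CH2:8]1>>O=[C:2]=[CH2:1].Fc1ccccc1[CH:5]=[CH2:8]`, and how high is the barrier for it?

Start with the bonds. C1-C5 breaks and C8-C2 breaks, and C1-C2 and C5-C8 each rise to a double bond. No bond forms between atoms that were apart in the reactant, so all the change stays inside the ring.

Now walk round that ring as drawn. It has four members: C2, C1, C5, C8, and back to C2. C2 is the carbonyl carbon and keeps its oxygen. C1 and C8 are the two methylene carbons on either side of C2. C5 joins C1 to C8 and bears one hydrogen and the fluorophenyl group.

Look next at the two bonds that break. C1-C5 and C8-C2 share no atom, so they are opposite edges of the ring. The other pair of edges, C1-C2 and C5-C8, remains joined. Cutting the ring at those two places leaves two fragments, and one molecule becomes two.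

One fragment holds C1, C2 and the oxygen. C2 carries double bonds to both of its neighbours there, and that fragment is ketene, `C=C=O`. The other fragment holds C5 and C8. C8 is now a terminal methylene, C5 keeps its hydrogen and the aryl ring, and that fragment is a styrene with the fluorine ortho to the vinyl group, `C=Cc1ccccc1F`. No hydrogen changes place, the aryl ring and its fluorine are carried along unchanged, and the carbon-oxygen double bond stands on both sides of the arrow. Neither side has a formal charge.

Each number in a solvent rests on single points at the gas-phase geometries, in electronic energy at B3LYP-D3(BJ)/def2-SVP, and is set against the gas phase; the barrier is counted from the minimum at the reactant end of the path; up to 0.5 kcal/mol counts as about the same.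

The calculation finds a barrier of 39.7 kcal/mol in the gas phase for this cleavage.

With the conductor-like model, acetonitrile lowers the barrier by 1.7 kcal/mol; toluene lowers it by 0.8 kcal/mol.

With SMD, acetonitrile lowers the barrier by 0.5 kcal/mol; toluene raises it by 0.6 kcal/mol: the first counts as about the same as in the gas phase.

For toluene SMD leaves the barrier 1.4 kcal/mol above the conductor-like model's, the larger of the two gaps between the models.

Charges are IAO charges.

The labelled atoms are the ring carbons as drawn, with C2 the carbonyl carbon, C1 and C8 its two methylene neighbours and C5 the carbon bearing the fluorophenyl group; C1-C5 and C8-C2 break, and C1-C2 and C5-C8 rise to double bonds.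

Signs aside, the labelled atoms bear about as much charge at the transition state as at the reactant end of the path.

Of every 100 steps computed alike whose labelled atoms bear about as much charge, signs aside, at the transition state, acetonitrile in the conductor-like model lowers the barrier in 48, leaves it about the same in 35 and raises it in 17: this step is one of the 48 with the lower barrier; in SMD acetonitrile leaves this step's barrier about the same.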